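Bonds to make and break, by atom label, from `[CH:9]#[N+:4][NH-:6].COC(=O)O[CH:1]=[CH2:2]>>COC(=O)O[C@@H:1]1[NH:6][N:4]=[CH:9][CH2:2]1`: C9-C2 and N6-C1 are the new ones, and nothing breaks outright. As drawn, from left to right, this step is a 1,3-dipolar cycloaddition of a nitrile imine to an alkene. The nitrile imine `[CH:9]#[N+:4][NH-:6]` is a chain of three heavy atoms, C9, N4 and N6. C9 carries one hydrogen and is triple-bonded to N4, which bears the formal plus charge; N6 carries one hydrogen and the formal minus charge. The alkene `[CH2:2]=[CH:1]OC(=O)OC` is methyl vinyl carbonate: C1 holds one hydrogen and the carbonate oxygen, and C2 is the methylene end. C9-N4 drops to a double bond, C2-C1 drops to a single bond, and the formal charges are gone in the product `COC(=O)O[C@H:1]1[CH2:2][CH:9]=[N:4][NH:6]1`. Its ring has five atoms: C1, C2, C9, N4 and N6. C1 is a stereocentre there, bonded to N6, C2, the carbonate oxygen and one hydrogen, and it is drawn as one configuration. Nothing was optimised in a solvent model: the gas-phase geometries are kept, and the energy in such a model is computed on them as they are; the level is B3LYP-D3(BJ)/def2-SVP throughout, and the kind of energy is electronic; as its zero a barrier has the separated molecules. In the gas phase this step's barrier is 4.2 kcal/mol; in a conductor-like polarizable continuum model of acetonitrile it is 6.0 kcal/mol, a shift of +1.8 kcal/mol with the change of medium. Across the 217 steps counted in this class, the same change of medium shifts the barrier by +2.2 kcal/mol in the median, and by +1.4 kcal/mol to +3.0 kcal/mol in eight of ten; this step, itself counted, lies within that span. Where a further step of this class comes in, its barrier in the gas phase plus 2.2 kcal/mol stands for the one in the conductor-like model of acetonitrile; the margin that goes with the estimate is 0.8 kcal/mol, the farthest that the span runs from its median; what the margin covers is the shift's spread among the counted steps, not a model's error. On the present step 4.2 kcal/mol plus 2.2 kcal/mol comes out at 6.4 kcal/mol, while the conductor-like model of acetonitrile gives 6.0 kcal/mol; the gap, 0.4 kcal/mol, lies inside the margin; the barrier in the gas phase, left as it is, lies 1.8 kcal/mol from the value computed in the conductor-like model of acetonitrile.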